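Student: What exactly happens to the atoms of this four-membered ring in the step below?

Tutor: Start with what sits on the reacting atoms in `O=[C:5]1[CH2:1][C@:8](c2ccccc2)(c2cccnc2)[O:3]1>>O=[C:5]=[O:3].c1ccc([C:8](c2cccnc2)=[CH2:1])cc1`. C8 carries a phenyl ring and a pyridine ring, and one ring carbon lies between the pyridine nitrogen and the carbon bonded to C8. C8 has no hydrogen and is the one stereocentre of the reactant, drawn with a single configuration. C1, bonded to C8, is a methylene carbon with two hydrogens. C5 is a carbonyl carbon, double-bonded to an oxygen outside the ring, and O3 is the ring oxygen that joins C5 to C8. The atoms C1, C5, O3 and C8 make up a four-membered ring.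

As drawn, from left to right, this step is a loss of carbon dioxide from a beta-lactone ([2+2] cycloreversion to an alkene).

Two ring bonds break in this step: C1-C5, between the methylene carbon and the carbonyl carbon, and C8-O3, between the carbon bearing the two rings and the ring oxygen. These two bonds share no atom. The C1-C8 bond rises to a double bond, and that gives the alkene `[CH2:1]=[C:8](c1ccccc1)c1cccnc1`, with a methylene end at C1 and both rings on C8. In this alkene, C8 is no longer a stereocentre. The O3-C5 bond rises to a double bond as well, and C5 then has double bonds to two oxygens, one of them O3, in the carbon dioxide `O=C=O`.

The level is B3LYP-D3(BJ)/def2-SVP throughout, and the kind of energy is electronic; the structures are the gas-phase ones throughout, and a solvent model is laid on them in single-point calculations; a barrier is counted from the reactant at its lowest located minimum.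

This step's barrier is 27.5 kcal/mol in the gas phase and 21.1 kcal/mol in a conductor-like polarizable continuum model of acetonitrile, a shift of -6.4 kcal/mol with the change of medium.

Taking the 172 counted steps of the class together, a median shift of -4.1 kcal/mol is found, and a span of -6.8 kcal/mol to -0.6 kcal/mol for eight of ten; this step is one of the counted; it lies within that span.

As for a further step of this class, to get the barrier in the conductor-like model of acetonitrile, take 4.1 kcal/mol off the one in the gas phase, the margin being 3.5 kcal/mol (so far does the span reach from its median); the margin takes up the spread of the shift: how near a continuum model comes to a real solvent is another matter; at 3.5 kcal/mol the margin is over half of the median's 4.1 kcal/mol: the rule says which way the barrier shifts rather than how far.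

Taking this step as the case, 27.5 kcal/mol less 4.1 kcal/mol is 23.4 kcal/mol, beside 21.1 kcal/mol computed in the conductor-like model of acetonitrile, and that leaves 2.3 kcal/mol, inside the margin; with nothing taken off the gap would be 6.4 kcal/mol. B3LYP-D3(BJ)/def2-SVP puts this step's gas-phase barrier too low: on the same geometries ωB97M-V/def2-TZVP gives 34.9 kcal/mol.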